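`Fc1ccccc1[C@@H:8]([CH:6]=[CH2:9])[O:4][C:1](C(Cl)(Cl)Cl)=[NH:3]`

In the reaction as drawn, an ortho-fluorophenyl ring and a vinyl group sit on C8, which also bears O4 and one hydrogen, and a trichloromethyl group sits on C1, the carbon that links O4 to the nitrogen N3: `Fc1ccccc1[C@@H:8]([CH:6]=[CH2:9])[O:4][C:1](C(Cl)(Cl)Cl)=[NH:3]>>Fc1ccccc1/[CH:8]=[CH:6]/[CH2:9][NH:3][C:1](C(Cl)(Cl)Cl)=[O:4]`. The step drawn here, read from left to right, is a [3,3]-sigmatropic rearrangement of an allylic imidate to an amide (the Overman type). The molecule on the left is an allylic trichloroacetimidate. Its nitrogen N3 carries one hydrogen and is doubly bonded to C1, and O4 joins C1 to C8. The drawing gives C8 a defined configuration, which makes it a stereocentre. Next to it stands C6, a carbon with one hydrogen, doubly bonded to the terminal methylene carbon C9. The atoms N3, C1, O4, C8, C6 and C9 make up an open chain of six, with N3 and C9 at its ends. The molecule on the right is a trichloroacetamide with an ortho-fluorocinnamyl group on nitrogen. The new bond is N3-C9, which joins the two ends of that chain, and the bond that breaks is O4-C8. On the side of the former imidate, C1-O4 rises to a double bond and N3-C1 drops to a single bond. In the three-carbon unit, C8-C6 rises to a double bond and C6-C9 drops to a single bond. C8 is an alkene carbon on the right, bearing the aryl ring and one hydrogen, and the stereocentre of the left-hand molecule has no counterpart there. The new double bond is drawn trans, with the aryl ring and C9 on opposite sides. C9 is a methylene carbon between N3 and C6. Electronic energies in the gas phase are used throughout; both levels are run on one set of geometries, from B3LYP-D3(BJ)/def2-SVP; each reaction energy is taken between the reactant and the product, each at its lowest located minimum. This step's reaction energy reads -23.2 kcal/mol at B3LYP-D3(BJ)/def2-SVP and -18.8 kcal/mol at ωB97M-V/def2-TZVP; that is a shift of +4.4 kcal/mol. Among the 279 steps counted for this class, the median shift is +2.6 kcal/mol, with eight of ten between +0.6 kcal/mol and +4.7 kcal/mol; among those counted, this step lies inside that span. For a further step in this class, add 2.6 kcal/mol to its reaction energy at B3LYP-D3(BJ)/def2-SVP to estimate the one at ωB97M-V/def2-TZVP, allowing 2.1 kcal/mol, as far as that span reaches from the median; it is the shift's spread that the margin measures: how near either level comes to the true value is another matter. Applied to this step, the rule turns -23.2 kcal/mol into -20.6 kcal/mol (plus 2.6 kcal/mol); the calculation at ωB97M-V/def2-TZVP has -18.8 kcal/mol, a gap of 1.8 kcal/mol, inside the margin.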